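`[CH2:3]1[CH2:7][CH2:2][CH2:5][CH2:4][CH:1]1[N:6](S(=O)(=O)c1ccc(c(c1)O)O)S(c1ccc(c(c1)O)O)(=O)=O`

The molecule holds a cyclohexane ring and a pair of benzene rings, all joined through the nitrogen N6. N6 sits on the ring carbon C1 and carries a pair of sulfonyl groups, and each sulfonyl sulfur bonds to a benzene ring bearing adjacent hydroxyl groups. `[CH2:3]1[CH2:7][CH2:2][CH2:5][CH2:4][CH:1]1[N:6](S(=O)(=O)c1ccc(c(c1)O)O)S(c1ccc(c(c1)O)O)(=O)=O` The moving part is read off the saturated ring, atom by atom, as C1-C4-C5-C2-C7-C3, and C3 closes back onto C1. C1 holds N6, C3 and C4 flank it, and the remaining ring carbons carry only hydrogens. The motion is a cyclohexane ring passing out of its chair. No bond forms or breaks along the way, and the start and end forms are drawn alike. The source of both geometries and energies is a neural network potential named OrbMol v2.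

The forecaster began from plain cyclohexane, reasoning that the ring carbons carried only hydrogens apart from the single substituent on C1, and pictured the chair passing over a half-chair-like crest with several ring torsions eclipsed before settling into a flexible twist-boat that kept some torsional strain. The nitrogen N6 with its pair of arylsulfonyl groups was then judged very bulky, and although it sat equatorial in the chair, its sulfonyl oxygens and aryl rings were still taken to press against the hydrogens on C3 and C4. At the crest this large group could suffer if it lay near the eclipsed segment, but the forecaster reasoned that the ring could place its flattening away from C1, towards C2, C5 and C7, which left the barrier near the parent value or slightly above it. In the twist-boat, C1 was thought to offer a roughly isoclinal or pseudo-equatorial site where N6 could rotate and relieve some crowding, so the end form seemed slightly less penalised than in the parent ring. The hydroxyl groups lay far away, held their own internal hydrogen bonds throughout and were counted as contributing almost nothing, while the sulfonyl groups were allowed only modest reorientation. The forecast therefore settled on a near-parent barrier and a slightly reduced end energy.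

In the chair, N6 on C1 is equatorial. A chair lies at the start and a boat-like form at the end. The potential approximates ωB97M-V/def2-TZVPD. The total pucker of the ring is 0.58 Å in the chair, 0.58 Å at the saddle point and 0.76 Å in the boat-like form. The measure is gas-phase electronic energy, from the starting form, unless said otherwise. The motion meets a barrier of 9.8 kcal/mol in electronic energy. The barrier rests on a single initial conformer. Vibrational terms turn this into a barrier of 10.2 kcal/mol in free energy at 298 K, low modes after Grimme. The guess for the barrier in electronic energy, 10.8 kcal/mol, proved 1.0 kcal/mol too high. The step ends 6.1 kcal/mol above its start in electronic energy. The guess of 5.2 kcal/mol for the end minus the start in electronic energy lay 0.9 kcal/mol too low. The free energy of the step at 298 K comes to 5.9 kcal/mol. The boat-like form faces a return barrier of 3.7 kcal/mol in electronic energy. This is the first leg of a ring inversion; the way on to the other chair was not computed.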